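As drawn, the reactant `C/[CH:2]=[C:4](/O)[NH:3][C:8](N)=O` carries a hydroxyl group on C4 and a methyl group on C2, the two carbons being joined by a double bond. N3 links C4 to the carbonyl carbon C8, and C8 bears a terminal amino group besides its oxygen. In the product `[H]/[N:3]=[C:4](\O)[CH:2](C)[C:8](N)=O` the carbamoyl group stands on C2. Read off the two structures, C8-C2 forms and N3-C8 breaks, C4-C2 drops to a single bond, and N3-C4 rises to a double bond. The four reacting atoms C2, C4, N3 and C8 make up a ring of four atoms at the transition state.

From the structures alone, the forecaster pictured an attack of C2 on the carbonyl carbon C8, and it thought that the hydroxyl group on C4 would ease this attack. The forecaster reasoned that addition would run ahead of expulsion, so that C8-C2 should change before N3-C8. The path was therefore expected to run in two stages through one saddle point. The forecaster argued that the ring would have to be largely closed before N3-C8 could let go, so it expected a late transition state. For the height of the barrier, the forecaster thought of the cost of the small ring, of a carbamoyl group that would have to turn out of conjugation with N3, and of an amide-type bond that would have to break.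

Two conventions are needed for what follows: charges are IAO charges and bond orders are Wiberg bond orders in the IAO basis, and energies are given in electronic energy at B3LYP-D3(BJ)/def2-SVP in the gas phase, unless something else is named, and a barrier is counted from the minimum at the reactant end of the path.

The path is followed from the reactant end, and what there is to look at is the distance from C2 to C8 beside the bond that ties C8 to N3. In the calculation, 2% into the stretch of the path in which the bonds change, the electronic energy at B3LYP-D3(BJ)/def2-SVP in the gas phase stands at 26.4 kcal/mol above the minimum at the reactant end of the path; C8-C2 is 2.65 Å long (bond order 0.02), N3-C8 is 1.44 Å long (0.96).

The next question is where the top of the profile lies within this stretch. By the computed path, the transition state lies at 50% of the stretch of the path in which the bonds change. On its position, the blind forecast that the transition state would be late does not hold: judged by how far the bond changes have come, the transition state is central.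

How high is that top? The calculation gives a barrier in electronic energy above the minimum at the reactant end of the path at B3LYP-D3(BJ)/def2-SVP in the gas phase that comes to 59.4 kcal/mol. A single-point energy on the same geometries yields a barrier in electronic energy above the minimum at the reactant end of the path at ωB97M-V/def2-TZVP//B3LYP-D3(BJ)/def2-SVP in the gas phase that comes to 59.1 kcal/mol. Set against the first of these values, the blind forecast of 38.0 kcal/mol for the barrier in electronic energy above the minimum at the reactant end of the path at B3LYP-D3(BJ)/def2-SVP in the gas phase lies 21.4 kcal/mol under the calculated value.

Beyond the saddle point the same two contacts remain the ones to watch, now toward the product end. There, 97% into the stretch of the path in which the bonds change, the electronic energy at B3LYP-D3(BJ)/def2-SVP in the gas phase stands at 21.9 kcal/mol above the minimum at the reactant end of the path; C8-C2 is 1.63 Å long (bond order 0.86), N3-C8 is 2.14 Å long (0.10).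

What remains is how the two bond changes are spread over the stretch. For the new bond, C8-C2 reaches half of its change at 52% of the stretch of the path in which the bonds change; for the old one, N3-C8 reaches half of its change at 61% of that stretch. As to the sequence, the blind forecast that C8-C2 would change before N3-C8 along the path has the numbers leaning in its favour: they put C8-C2 ahead, though not by enough on every measure for a firm call. The forecast that the path would run in two stages does not hold: the path runs in one stage.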